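`Brc1ccc([C:3]([CH:7]=[CH2:9])=[N+:5]=[N-:1])cc1`

A para-bromophenyl group sits on C3, the carbon that bears the diazo group, and the vinyl group stands on the same carbon, in the step as drawn: `Brc1ccc([C:3]([CH:7]=[CH2:9])=[N+:5]=[N-:1])cc1>>Brc1ccc([C:3]2=[CH:7][CH2:9][N:1]=[N:5]2)cc1`. The step drawn here, read from left to right, is a 1,5-electrocyclisation of a vinyldiazo compound to a 3H-pyrazole. On the reactant side, one molecule, `[CH2:9]=[CH:7][C:3](=[N+:5]=[N-:1])c1ccc(Br)cc1`, holds the diazo group as the chain C3, N5, N1 and the vinyl group as the chain C7, C9. Its formal charges are positive on N5 and negative on N1. N1 is the terminal nitrogen and carries no substituent. C9 is the methylene end of the vinyl group, with two hydrogens, and C7 carries one hydrogen. On the product side stands one molecule too, `Brc1ccc([C:3]2=[CH:7][CH2:9][N:1]=[N:5]2)cc1`, whose ring has five members, two of them adjacent nitrogens, and which carries no formal charge. The new bond is C9-N1, and it closes the ring. No bond between two atoms is gone outright; the other differences between the two drawings are changes of bond order. C9-C7 drops to a single bond, and C7-C3 rises to a double bond. The carbon-nitrogen double bond of the diazo group is drawn single in the product. Everything here is at B3LYP-D3(BJ)/def2-SVP in the gas phase, the geometries and harmonic frequencies too; both reaction energies are differences between the reactant and the product, each at its lowest located minimum, product side less reactant side; the class is one in which one molecule becomes another; 298.15 K, every species an ideal gas at 1 atm. The electronic reaction energy of this step, -8.8 kcal/mol, becomes -6.3 kcal/mol in free energy: the correction amounts to +2.5 kcal/mol. This correction is made of +0.4 kcal/mol in zero-point energy and thermal enthalpy and +2.1 kcal/mol in the entropy term. Whatever the class, over 14,077 computed steps in which one molecule becomes another, the largest with 26 non-hydrogen atoms, the median of the corrections is 0.0 kcal/mol and four in five fall between -1.7 kcal/mol and +2.8 kcal/mol; so a step of no known class is estimated by its electronic reaction energy unchanged, with 2.8 kcal/mol as the margin. In this one class 97 steps are counted: median correction +1.8 kcal/mol, four fifths of them between +1.0 kcal/mol and +2.4 kcal/mol; this step's own correction lies over that range. With the class known, add 1.8 kcal/mol to a further step's electronic reaction energy to get the one in free energy, with a margin of 0.8 kcal/mol, as far as that range reaches from the median; a margin here is on the correction alone, not on the reaction energy's own accuracy. This step by the coarser rule: -8.8 kcal/mol unchanged, against -6.3 kcal/mol from the calculation, a gap of 2.5 kcal/mol, inside that rule's margin of 2.8 kcal/mol. By the class's median, -8.8 kcal/mol plus 1.8 kcal/mol, the estimate for this step is -7.0 kcal/mol: a gap of 0.7 kcal/mol to the computed -6.3 kcal/mol, inside the class's margin of 0.8 kcal/mol; here the class's rule comes nearer; since the class's margin is the longer side of the class's range, a step beyond the end nearer the median can still lie inside that margin.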